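Student: How high is the barrier for this ring to give off dihydrogen, and which number counts as "the barrier"?

Tutor: Start with the drawing: `C[C:9]1=[C:7](C2CCCC2)[CH2:3][CH:2]=[CH:1][CH2:4]1>>C[c:9]1[c:7](C2CCCC2)[cH:3][cH:2][cH:1][cH:4]1.[H][H]`. The hydrogens that leave sit on C3 and C4, H3 on C3 and H4 on C4. The cyclopentyl group stands on C7, next to C3. The methyl group stands on C9, next to C4. As drawn, from left to right, this step is a loss of dihydrogen from a cyclohexa-1,4-diene to an arene. The bonds H3-C3 and C4-H4 break, and H3-H4 forms.

From these structures alone, what would one expect? The forecaster reasoned that the two alkyl groups should leave the barrier close to that of the parent ring. It expected two carbon-hydrogen bonds, which it mistook for strong ones though they are doubly allylic and comparatively weak, to be substantially broken before the new hydrogen-hydrogen bond developed. The forecaster argued that the two hydrogens would also be forced to lean toward each other across the ring. In weighing the overall step, the forecaster thought that breaking two carbon-hydrogen bonds and making one hydrogen-hydrogen bond should be roughly thermoneutral; as a tally of those bonds alone that is mistaken, since the exchange is strongly endothermic until the ring's new π bonding and aromaticity are counted. It expected the new arene ring to supply the driving force and the step to end mildly downhill.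

Now let us put figures on it, beginning with the convention. Barriers are counted from the reactant at its lowest located minimum; unless something else is named they are given in electronic energy, in the gas phase, at ωB97M-V/def2-TZVP//B3LYP-D3(BJ)/def2-SVP. On that footing, the calculation arrives at a 48.8 kcal/mol barrier in electronic energy above the reactant at its lowest located minimum at ωB97M-V/def2-TZVP//B3LYP-D3(BJ)/def2-SVP in the gas phase. The blind forecast of 45.0 kcal/mol for the barrier in electronic energy above the reactant at its lowest located minimum at ωB97M-V/def2-TZVP//B3LYP-D3(BJ)/def2-SVP in the gas phase came out 3.8 kcal/mol too low.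

That is one barrier of several for the same saddle point. Zero-point energy is the vibrational energy that a molecule keeps even in its lowest state. With that term included, the step shows a 44.2 kcal/mol barrier in electronic energy with zero-point energy above the reactant at its lowest located minimum at ωB97M-V/def2-TZVP//B3LYP-D3(BJ)/def2-SVP in the gas phase. Enthalpy brings a 43.7 kcal/mol barrier in enthalpy above the reactant at its lowest located minimum at ωB97M-V/def2-TZVP//B3LYP-D3(BJ)/def2-SVP in the gas phase. Free energy then yields a 44.3 kcal/mol barrier in free energy (harmonic, 1 atm) above the reactant at its lowest located minimum at ωB97M-V/def2-TZVP//B3LYP-D3(BJ)/def2-SVP in the gas phase. The treatment of the low modes leads to a 44.5 kcal/mol barrier in free energy (low modes after Grimme, 1 atm) above the reactant at its lowest located minimum at ωB97M-V/def2-TZVP//B3LYP-D3(BJ)/def2-SVP in the gas phase. The standard state comes next, with a 44.5 kcal/mol barrier in free energy (low modes after Grimme, 1 M) above the reactant at its lowest located minimum at ωB97M-V/def2-TZVP//B3LYP-D3(BJ)/def2-SVP in the gas phase.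

Now return to electronic energy and vary the method on the same structures: keeping the structures of the saddle point and of the minima on both sides as B3LYP-D3(BJ)/def2-SVP gave them, the barrier in electronic energy above the reactant at its lowest located minimum in the gas phase is 45.0 kcal/mol at B3LYP-D3(BJ)/def2-SVP, 45.3 kcal/mol at B3LYP-D3(BJ)/def2-TZVP, 49.8 kcal/mol at M06-2X/def2-TZVP, 50.4 kcal/mol at ωB97X-D/6-311+G(d,p) and 48.8 kcal/mol at ωB97M-V/def2-TZVP. Shift by shift, going from B3LYP-D3(BJ)/def2-SVP to B3LYP-D3(BJ)/def2-TZVP//B3LYP-D3(BJ)/def2-SVP, in electronic energy in the gas phase, moves the barrier, counted from the reactant at its lowest located minimum, by 0.3 kcal/mol, which counts as about the same. Next, going from B3LYP-D3(BJ)/def2-SVP to M06-2X/def2-TZVP//B3LYP-D3(BJ)/def2-SVP, in electronic energy in the gas phase, raises the barrier, counted from the reactant at its lowest located minimum, by 4.8 kcal/mol. Finally, going from B3LYP-D3(BJ)/def2-SVP to ωB97X-D/6-311+G(d,p)//B3LYP-D3(BJ)/def2-SVP, in electronic energy in the gas phase, raises the barrier, counted from the reactant at its lowest located minimum, by 5.4 kcal/mol.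

Where does the step lead? The path has a reaction energy in electronic energy between the minima at the two ends of the path at ωB97M-V/def2-TZVP//B3LYP-D3(BJ)/def2-SVP in the gas phase that comes to -0.8 kcal/mol. It also has a reaction energy in electronic energy between the minima at the two ends of the path at B3LYP-D3(BJ)/def2-SVP in the gas phase that comes to -3.4 kcal/mol. The step shows a reaction energy in electronic energy between the separate, relaxed molecules of the two sides at ωB97M-V/def2-TZVP//B3LYP-D3(BJ)/def2-SVP in the gas phase that comes to 0.5 kcal/mol. The blind forecast of -4.0 kcal/mol for the reaction energy in electronic energy between the separate, relaxed molecules of the two sides at ωB97M-V/def2-TZVP//B3LYP-D3(BJ)/def2-SVP in the gas phase came out 4.5 kcal/mol too low.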